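`C[C@]1(c2ccc(F)cc2)C[C@@H:5]2[C:4](=O)[O:7][C@H:1]1[CH:8]=[CH:9]2>>O=[C:4]=[O:7].C[C@]1(c2ccc(F)cc2)C[CH:5]=[CH:9][CH:8]=[CH:1]1`

`CN(C)C(=O)[C@]1(C)C[C@H:5]2[C:4](=O)[O:7][C@@H:1]1[CH:8]=[CH:9]2>>O=[C:4]=[O:7].CN(C)C(=O)[C@]1(C)C[CH:5]=[CH:9][CH:8]=[CH:1]1`

The two reactions drawn here belong to one class: read from left to right, each is a retro-Diels-Alder loss of carbon dioxide from the bicyclic adduct of a 2-pyrone and an alkene.

The 4-fluorophenyl member and the dimethylcarbamoyl member share one cage and one set of bond changes. Each starting molecule is a bicyclic lactone with six-membered rings. Its two bridgehead carbons are C1 and C5, and three bridges of two atoms run between them. One bridge is the alkene, C8 and C9 joined by a double bond. The second is the lactone, with the carbonyl carbon C4 on C5 and the ring oxygen O7 on C1. The third is a saturated pair: a methylene on C5 and a quaternary carbon on C1.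

Two bonds break in both reactions: C5-C4 breaks and C1-O7 breaks. No new bond joins atoms that were apart. C4 and O7 leave as part of carbon dioxide, where O7-C4 rises to a double bond. In the remaining ring, C5-C9 rises to a double bond, C8-C1 rises to a double bond, and C9-C8 drops to a single bond.

The one change is on the quaternary carbon. It carries a methyl group in both members. Its other group is a 4-fluorophenyl ring in the 4-fluorophenyl member and a dimethylcarbamoyl group in the dimethylcarbamoyl member. The changed group therefore sits next to C1, an atom that gives up its bond to O7, and the methylene separates its carbon from C5. No bond to the quaternary carbon changes.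

Each reaction gives carbon dioxide and a cyclohexadiene with a six-membered ring. The quaternary carbon keeps its methyl group and the changed group in that product.

The two barriers have the same kind of zero: the reactant at its lowest located minimum; the geometries come from B3LYP-D3(BJ)/def2-SVP for both levels; electronic energy and the gas phase apply to every barrier here; two barriers that lie 1.0 kcal/mol or less apart count as too close to call.

At B3LYP-D3(BJ)/def2-SVP, the 4-fluorophenyl member has a barrier of 31.9 kcal/mol and the dimethylcarbamoyl member one of 34.6 kcal/mol: the 4-fluorophenyl member has the lower barrier, by 2.7 kcal/mol.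

For the 4-fluorophenyl member the barrier at B3LYP-D3(BJ)/def2-TZVP is 29.4 kcal/mol, for the dimethylcarbamoyl member it is 32.1 kcal/mol, a gap of 2.7 kcal/mol with the 4-fluorophenyl member as the lower.

From B3LYP-D3(BJ)/def2-SVP to B3LYP-D3(BJ)/def2-TZVP the 4-fluorophenyl member's barrier moves by -2.5 kcal/mol and the dimethylcarbamoyl member's by -2.5 kcal/mol; the gap, the dimethylcarbamoyl member's barrier less the 4-fluorophenyl member's, stays at +2.7 kcal/mol: unchanged to the tenth.

Taking the counted pairs of the class together, 115 pairs of 117 reactions, the sizes of the moves have these medians: 2.6 kcal/mol for a barrier, 0.2 kcal/mol for a gap; for eight of ten gaps the move is 0.3 kcal/mol or less; of the 26 pairs with a called gap at B3LYP-D3(BJ)/def2-SVP the order is the same at B3LYP-D3(BJ)/def2-TZVP for 23, the other way round for none and too close to call for 3; the class's count takes in this pair too.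

With a further pair of the class in view, the estimate of the gap at B3LYP-D3(BJ)/def2-TZVP is the gap at B3LYP-D3(BJ)/def2-SVP, to within 0.3 kcal/mol in eight cases of ten; the barriers themselves move at least twice as far: 2.6 kcal/mol in the median against 0.2 kcal/mol; these numbers are on the change of level alone, not on how true either level is.

For this pair the gap's move is 0.0 kcal/mol: within the 0.3 kcal/mol that covers eight cases of ten; the pair's order holds: the 4-fluorophenyl member has the lower barrier at B3LYP-D3(BJ)/def2-SVP and at B3LYP-D3(BJ)/def2-TZVP.

How often such an estimate holds was counted on some computed cases of the class; for further cases it may hold less often.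

B3LYP-D3(BJ)/def2-TZVP puts the barriers too low: on the same geometries ωB97M-V/def2-TZVP gives 39.2 kcal/mol for the 4-fluorophenyl member and 42.8 kcal/mol for the dimethylcarbamoyl member.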